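`[N-:1]=[N+:8]=[O:6].CCC/[CH:9]=[CH:5]\C`

Propyl on C9, methyl on C5: that is all the decoration in `[N-:1]=[N+:8]=[O:6].CCC/[CH:9]=[CH:5]\C>>CCC[C@H:9]1[N:1]=[N:8][O:6][C@H:5]1C`. Each reacting carbon of the alkene carries one alkyl group and one hydrogen, and the two groups sit cis. The three-atom partner carries no groups at all: N1, N8 and O6 in a chain, with N8 in the middle. New bonds form at O6-C5 and N1-C9, and a ring of five atoms closes. O6-N8 drops to a single bond, and so does C5-C9.

The step drawn here, read from left to right, is a 1,3-dipolar cycloaddition of nitrous oxide to an alkene.

The forecaster reasoned that this partner was a stable, strongly bound molecule with little wish to bend. It argued that bending it into the shape of the ring should cost dear. The forecaster thought the two alkyl groups should make the alkene a slightly better giver of electrons. The forecaster reasoned that the cis arrangement should cost a little of that back. The forecaster reasoned that two new single bonds would replace the alkene's pi bond and part of the bonding in the partner. It concluded that the step should run clearly downhill.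

Now for real figures. From here on, the reference is the setting, unless another is named: electronic energy, ωB97M-V/def2-TZVP//B3LYP-D3(BJ)/def2-SVP, the gas phase, with a barrier measured from the separated molecules. The calculation lands on a barrier that comes to 27.9 kcal/mol in electronic energy above the separated molecules at ωB97M-V/def2-TZVP//B3LYP-D3(BJ)/def2-SVP in the gas phase. On the height of the climb, the blind forecast of 29.0 kcal/mol for the barrier in electronic energy above the separated molecules at ωB97M-V/def2-TZVP//B3LYP-D3(BJ)/def2-SVP in the gas phase lies 1.1 kcal/mol over the calculated value and counts as a hit.

That figure is only the first rung. Next on the ladder stands a barrier that comes to 28.9 kcal/mol in electronic energy with zero-point energy above the separated molecules at ωB97M-V/def2-TZVP//B3LYP-D3(BJ)/def2-SVP in the gas phase. The enthalpy of activation is the heat content of the saddle point over that of the starting molecules at a given temperature, with vibrational energy and the pressure-volume term included. For this step the next rung is a barrier that comes to 28.1 kcal/mol in enthalpy above the separated molecules at ωB97M-V/def2-TZVP//B3LYP-D3(BJ)/def2-SVP in the gas phase.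

Free energy comes next, with a barrier that comes to 40.1 kcal/mol in free energy (harmonic, 1 atm) above the separated molecules at ωB97M-V/def2-TZVP//B3LYP-D3(BJ)/def2-SVP in the gas phase. The low-mode treatment and the switch of standard state bring a barrier that comes to 38.2 kcal/mol in free energy (low modes after Grimme, 1 M) above the separated molecules at ωB97M-V/def2-TZVP//B3LYP-D3(BJ)/def2-SVP in the gas phase.

The same structures can also be scored again with other methods. With the saddle point and the minima on both sides kept as optimised at B3LYP-D3(BJ)/def2-SVP, the barrier in electronic energy above the separated molecules in the gas phase comes to 22.7 kcal/mol at B3LYP-D3(BJ)/def2-SVP, 27.1 kcal/mol at M06-2X/6-311+G(d,p), 25.5 kcal/mol at M06-2X/6-31G(d), 25.5 kcal/mol at PBE0-D3(BJ)/def2-TZVP and 27.9 kcal/mol at ωB97M-V/def2-TZVP.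

Solvent is the final question for the climb. The barrier, counted from the separated molecules, falls by 1.5 kcal/mol on the way from the gas phase into the SMD (solvation model based on density) continuum model of acetonitrile, at B3LYP-D3(BJ)/def2-SVP, in electronic energy.

Now to where the step leads. The path ends with a -11.6 kcal/mol reaction energy in electronic energy between the minima at the two ends of the path at ωB97M-V/def2-TZVP//B3LYP-D3(BJ)/def2-SVP in the gas phase. The separate molecules show a -14.3 kcal/mol reaction energy in electronic energy between the separate, relaxed molecules of the two sides at ωB97M-V/def2-TZVP//B3LYP-D3(BJ)/def2-SVP in the gas phase. The blind forecast of -14.0 kcal/mol for the reaction energy in electronic energy between the separate, relaxed molecules of the two sides at ωB97M-V/def2-TZVP//B3LYP-D3(BJ)/def2-SVP in the gas phase lies 0.3 kcal/mol over the calculated value and counts as a hit.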